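`COC(=O)[C:6](C#N)=[N+:1]=[N-:7].CO[C:2]#[CH:4]`

Take the groups on the reacting atoms as you see them drawn: an ester group and a cyano group on C6, a methoxy group on C2 and a hydrogen on C4, in this reaction: `COC(=O)[C:6](C#N)=[N+:1]=[N-:7].CO[C:2]#[CH:4]>>COC(=O)[C@@:6]1(C#N)[N:1]=[N:7][C:2](OC)=[CH:4]1`. As drawn, from left to right, this step is a 1,3-dipolar cycloaddition of a diazo compound to an alkyne.

What does the diazo compound offer you? A chain of three atoms, C6, N1 and N7. C6 is joined to N1 by a double bond, N1 carries a formal positive charge and is joined to N7 by a double bond, and N7, at the end of the chain, carries a formal negative charge. What does the alkyne offer? Two carbons, C2 and C4, linked by a triple bond. The oxygen of the methoxy group is attached to C2, and C4 is the terminal carbon of the alkyne.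

Which bonds form? Two of them: C6-C4 and N7-C2. Look closely at the pairing: the carbon with the ester and cyano groups meets the carbon with the hydrogen, and the end nitrogen meets the carbon with the methoxy group. What happens to the bonds already there? C6-N1 drops to a single bond, and C4-C2 drops to a double bond. N1-N7 is drawn as a double bond on each side of the arrow.

And what is new in the product? A ring through C6, N1, N7, C2 and C4, with the formal charges gone; C6 keeps its ester and cyano groups, C2 its methoxy group and C4 its hydrogen. At the saddle point the reacting atoms form a ring of five atoms, and the ester's carbonyl group is s-trans to the reacting C6-N1 double bond.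

Geometries from B3LYP-D3(BJ)/def2-SVP; on them electronic energies in the gas phase, barriers from the separated molecules. This step's barrier is 23.2 kcal/mol at M06-2X/def2-TZVP and 21.0 kcal/mol at ωB97M-V/def2-TZVP: it moves by -2.2 kcal/mol. In its class, 226 steps computed alike, the same change comes to -1.9 kcal/mol in the median and to between -2.4 kcal/mol and -1.4 kcal/mol in eight of ten: this step lies inside that span. The barrier at M06-2X/def2-TZVP with the class's median added came within 0.5 kcal/mol of the barrier at ωB97M-V/def2-TZVP in eight of ten or more of these steps: allow for as much on a next step of the class. Held against this step: the sum, 21.3 kcal/mol, lies 0.3 kcal/mol from the barrier at ωB97M-V/def2-TZVP, 21.0 kcal/mol: inside the allowance.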